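Bonds to make and break, read off `C[C@H:4](Cl)[C:7](=O)[N:1]=[N+:8]=[N-:5]>>C[C@H:4](Cl)[N:1]=[C:7]=O.[N:8]#[N:5]`: C4-N1 forms, C4-C7 breaks, N1-N8 breaks. As drawn, from left to right, this step is a Curtius rearrangement.

The reactant is a single molecule, the acyl azide `C[C@H:4](Cl)[C:7](=O)[N:1]=[N+:8]=[N-:5]`, and no partner enters the step. Reading along the chain: C4 is a stereocentre carrying a methyl group, a chlorine, one hydrogen and the carbonyl carbon C7. C7 carries the carbonyl oxygen and N1, the near end of the azide chain. That chain runs N1, N8, N5, drawn with a double bond from N1 to N8 and another from N8 to N5, a formal plus charge on N8 and a formal minus charge on N5. N1 has no substituent beyond C7 and N8. No ring is drawn in the reactant or in either product. The methyl group, the chlorine and the hydrogen on C4 are bystanders: none of their bonds is among those that change, and neither is the bond from C7 to its oxygen as a connection.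

Two molecules come out: the isocyanate `C[C@H:4](Cl)[N:1]=[C:7]=O` and molecular nitrogen, `[N:8]#[N:5]`. In the isocyanate, C4 bears N1 in the written place of C7, and C7-N1 rises to a double bond, which leaves C7 with two double bonds, one to N1 and one to oxygen. N8-N5 rises to a triple bond, and the formal charges are gone. The stereo mark at C4 is drawn the same on both sides.

Both barriers are electronic energies in the gas phase, counted from the reactant at its lowest located minimum, on geometries from B3LYP-D3(BJ)/def2-SVP. The barrier of this step: 35.9 kcal/mol at B3LYP/def2-SVP; 36.2 kcal/mol at B3LYP-D3(BJ)/def2-SVP; the move, +0.3 kcal/mol. Of its class 203 steps are computed alike: for them that move has a median of +0.3 kcal/mol, and eight of ten lie between -0.2 kcal/mol and +0.6 kcal/mol: this step lies inside that span. A small median move, +0.3 kcal/mol: on a next step of this class computed alike allow for 0.5 kcal/mol around the barrier at B3LYP/def2-SVP with the median added: so near the sum came to the barrier at B3LYP-D3(BJ)/def2-SVP in eight of ten or more of these steps. On this step itself 35.9 kcal/mol with the median added gives 36.2 kcal/mol, 0.0 kcal/mol from the 36.2 kcal/mol at B3LYP-D3(BJ)/def2-SVP: within that allowance. With the geometries unchanged, a better level, ωB97M-V/def2-TZVP, gives this step a barrier of 27.8 kcal/mol.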